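Which quantity changes from member to member along with the barrier when four aldehydes add to one and the same furan?

Start with the groups on and next to the reacting atoms. In the furan `CO[c:6]1[cH:5][cH:3]o[cH:4]1`, C3 and C4 are the two ring carbons bonded to the ring oxygen. Each of them carries one hydrogen. C3 has C5 as its carbon neighbour, and C4 has C6, the ring carbon that bears the methoxy group. The aldehyde of the first member, `C1COC([CH:9]=[O:1])O1`, has a carbonyl carbon C9 double-bonded to O1, and C9 carries one hydrogen and the group that varies. The whole change is drawn in `CO[c:6]1[cH:5][cH:3]o[cH:4]1.C1COC([CH:9]=[O:1])O1>>CO[C:6]1=[CH:5][C@H:3]2O[C@@H:4]1[O:1][C@@H:9]2C1OCCO1`.

Two bonds form in this step, C3-C9 and C4-O1, and at the transition state the reacting atoms form a ring of six atoms. As drawn, C5-C6 rises to a double bond, C3-C5 drops to a single bond, C6-C4 drops to a single bond, and C9-O1 drops to a single bond. The furan oxygen stays bonded to C3 and C4 and becomes a one-atom bridge in the product. All of this is common to the four members.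

What differs is the group on C9, and that group sits directly on a reacting atom: one bond from C9 and two bonds from O1. In the 1,3-dioxolan-2-yl member it is the group of `O=CC1OCCO1`, whose first carbon stands between the two oxygens of a five-membered ring and carries one hydrogen. In the difluoromethyl member, `O=CC(F)F`, the first carbon carries two fluorines and one hydrogen. In the acetoxymethyl member, `CC(=O)OCC=O`, the first carbon is a methylene bonded to the single-bonded oxygen of the ester group. In the oxazol-2-yl member, `O=Cc1ncco1`, the first carbon stands between the oxygen and the nitrogen of a five-membered ring and carries no hydrogen.

Two groupings can be read from these drawings. By shape of the group, the 1,3-dioxolan-2-yl and oxazol-2-yl members put a five-membered ring on C9, and the difluoromethyl and acetoxymethyl members put an open chain there. By the atoms on the first carbon, the 1,3-dioxolan-2-yl, difluoromethyl and oxazol-2-yl members have two atoms other than carbon and hydrogen there, and the acetoxymethyl member has one. The ring of six reacting atoms is common to all four and gives no grouping.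

How high is the climb in each case? Here the level is ωB97M-V/def2-TZVP//B3LYP-D3(BJ)/def2-SVP in the gas phase, energies are told in electronic energy and a barrier is measured from the separated molecules, save where something else is named. Each member's transition state is the exo one; the endo paths are not compared here. The four members stand, in rising order of the barrier in electronic energy above the separated molecules at ωB97M-V/def2-TZVP//B3LYP-D3(BJ)/def2-SVP in the gas phase: the difluoromethyl member, 17.3 kcal/mol; the 1,3-dioxolan-2-yl member, 20.5 kcal/mol; the oxazol-2-yl member, 21.6 kcal/mol; the acetoxymethyl member, 23.3 kcal/mol. The series covers a range of 6.0 kcal/mol between the lowest and the highest value of the barrier in electronic energy above the separated molecules at ωB97M-V/def2-TZVP//B3LYP-D3(BJ)/def2-SVP in the gas phase in the series.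

Next comes the transition state itself. By bond order is meant the Wiberg bond order in the IAO basis, by charge the IAO charge, at B3LYP-D3(BJ)/def2-SVP. Where on the path does it lie? In the calculation, the transition state is central in all four members.

How far has C3-C9 come in each member? C3-C9 has made 62% of its change in bond order at the transition state of the difluoromethyl member, and C3-C9 has made 64% of its change in bond order at the transition state of the acetoxymethyl member. For the two members with a five-membered ring, C3-C9 has made 63% of its change in bond order at the transition state of the 1,3-dioxolan-2-yl member, and C3-C9 has made 63% of its change in bond order at the transition state of the oxazol-2-yl member. For the other new bond the members stand, in rising order of the share of its change in bond order that C4-O1 has made at the transition state: the difluoromethyl member, 37%, and the 1,3-dioxolan-2-yl member, 38%, and the acetoxymethyl member, 38%, about the same; the oxazol-2-yl member, 45%.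

Within one member, which of the two new bonds has come further? At the transition state of the difluoromethyl member, C3-C9 is further along than C4-O1, and C3-C9 is further along than C4-O1 at the transition state of the acetoxymethyl member. In the member with the dioxolane ring, C3-C9 is further along than C4-O1 at the transition state of the 1,3-dioxolan-2-yl member.

What distance separates the two carbons of the new carbon-carbon bond? The optimised structures have a C3-C9 distance of 1.86 Å at the transition state of the difluoromethyl member and a C3-C9 distance of 1.86 Å at the transition state of the acetoxymethyl member. The two ring-bearing members show a C3-C9 distance of 1.85 Å at the transition state of the 1,3-dioxolan-2-yl member and a C3-C9 distance of 1.89 Å at the transition state of the oxazol-2-yl member.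

What do the two atoms of the carbonyl group carry, with the group on C9 as the contrast? The open-chain members have a charge of 0.09 e on C9 at the transition state of the difluoromethyl member and a charge of 0.12 e on C9 at the transition state of the acetoxymethyl member. The ring-bearing members have a charge of 0.11 e on C9 at the transition state of the 1,3-dioxolan-2-yl member and a charge of 0.09 e on C9 at the transition state of the oxazol-2-yl member. At the carbonyl oxygen, the open-chain members show a charge of -0.50 e on O1 at the transition state of the difluoromethyl member and a charge of -0.51 e on O1 at the transition state of the acetoxymethyl member. The ring-bearing members show a charge of -0.50 e on O1 at the transition state of the 1,3-dioxolan-2-yl member and a charge of -0.48 e on O1 at the transition state of the oxazol-2-yl member.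

One quantity remains, the reaction energy of each member. The members stand, in rising order of the reaction energy in electronic energy between the separate, relaxed molecules of the two sides at ωB97M-V/def2-TZVP//B3LYP-D3(BJ)/def2-SVP in the gas phase: the difluoromethyl member, -11.2 kcal/mol; the 1,3-dioxolan-2-yl member, -8.2 kcal/mol; the acetoxymethyl member, -5.8 kcal/mol; the oxazol-2-yl member, -4.6 kcal/mol. Does the reaction energy go along with the barrier here?

Among the four members, in five of the six pairs that differ in both, the lower barrier in electronic energy above the separated molecules at ωB97M-V/def2-TZVP//B3LYP-D3(BJ)/def2-SVP in the gas phase goes with the lower reaction energy between the separate, relaxed molecules of the two sides, in the other one with the higher.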